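The structure is drawn here: `[n:5]1n(c2ncnc(c2[c:2]1[NH:3][C:7]([c:6]1[n:4]oc2c1cccc2)=[O:8])[NH2:1])C(C)C`. An isopropyl group caps one nitrogen of a pyrazole ring, and that ring is fused to a pyrimidine ring. The pyrimidine carries an amino group, which holds H1, on the carbon next to the ring fusion. Across the fusion stands C2, the pyrazole carbon bonded to ring nitrogen N5 and to amide nitrogen N3. N3 bears H3 and is bonded to carbonyl carbon C7. C7 holds O8 and also C6 of a benzisoxazole, and the ring nitrogen N4 of that unit is bonded to C6. The moving part is C7-N3. The motion is a turn about the bond from carbon to nitrogen in an N-aryl amide. The side of O8 is held by C2 at the start and by H3 at the end. The origin of both energies and geometries is OrbMol v2, which is a neural network potential.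

The forecast was made beforehand by a forecaster who had the structures, the kind of step and a remark on the starting form, and no number. It took the start for the usual amide arrangement and judged it well stabilised, as the amino group could lend H1 to O8 and close a ring, while H3 could touch N4 once the benzisoxazole turned that edge toward it. At the end it saw both contacts lost and the ring systems pressed against each other, forced out of the amide plane at a cost in conjugation. It added the price an ordinary anilide pays for this change to the loss of a hydrogen bond in the gas phase, allowing that the amino group might win some back by touching N4. For the barrier it looked to the breaking of amide resonance, strengthened by the electron-poor heteroaryl acyl group and weakened by the aryl group on nitrogen competing for the lone pair. It began from what such amides typically need and added a little for the stabilised start. At the saddle point it pictured the lone pair perpendicular to the carbonyl system and the nitrogen pyramidal, with the axis stretched.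

The calculation then followed the same molecule from start to end. The zero is the starting form, with gas-phase electronic energy. The path passes over a saddle point 22.7 kcal/mol above the start, and the reverse direction meets a return barrier of 16.2 kcal/mol. The path was traced from one starting conformer. The end lies 6.5 kcal/mol above the start. The guess for the barrier, 19.0 kcal/mol, turned out 3.7 kcal/mol too low. The guess for end minus start, 6.0 kcal/mol, turned out 0.5 kcal/mol too low. OrbMol v2 approximates ωB97M-V/def2-TZVPD.

Attention turns first to the bond that carries the motion. C7-N3 moves from 1.35 Å at the start to 1.44 Å at the saddle point and to 1.37 Å at the end. The guess of 1.44 Å for the axis at the saddle point met the computed value. The atoms bonded to N3 come next. At the transition state the sum of the three bond angles at N3 comes to about 340°; it is 358° at the start and 354° at the end. The turn itself is followed through the substituents of N3, each counted against O8. At the start the dihedral angle O8-C7-N3-H3 is about -175°, at the saddle point 75°, at the end about -5°. At the start the dihedral angle O8-C7-N3-C2 is about -10°, at the transition state -57°, at the end about -160°. At the transition state C2 and H3 straddle the carbonyl plane and lean toward O8. The contacts named for the start are then traced atom by atom. The distance H3···N4 passes from 2.3 Å through 3.3 Å at the saddle point to 3.9 Å. The distance H1···O8 moves from 1.9 Å at the start to 5.0 Å at the transition state and to 4.1 Å at the end. The ring systems on either side of the amide also take part. A turn about C2-N3 comes with the motion: the departure from flat about C2-N3 goes from about 40° through about 10° at the saddle to about 65°. On the other flank, the benzisoxazole is bonded to C7 through C6. The tilt about C7-C6, counted from flat, reads about 0° at the transition state, against about 5° at the start and about 30° at the end. The path followed here is one of those open to C7-N3. Only one of the two ways over the top was computed.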